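In `C/[CH:5]=[CH:1]/[CH:3]=[CH2:2].CC/[CH:8]=[N:7]/C>>CC[C@@H:8]1[C@@H:5](C)[CH:1]=[CH:3][CH2:2][N:7]1C`, a methyl group sits on C5 at one end of the diene and C2 at the other end is a bare methylene, while the carbon-nitrogen double bond C8-N7 bears an ethyl group on C8 and a methyl group on N7.

As drawn, from left to right, this step is a hetero-Diels-Alder reaction of a diene with a heterodienophile.

Two bonds form, C5-C8 and C2-N7. C1-C3 rises to a double bond, and C5-C1, C3-C2 and C8-N7 drop to single bonds. The product `CC[C@@H:8]1[C@@H:5](C)[CH:1]=[CH:3][CH2:2][N:7]1C` is a six-membered ring containing N7, with the ethyl group on C8 and the methyl group on the neighbouring C5.

From these structures one would expect neither partner to be well suited to the step. The forecaster reasoned that the imine has no group to lower the energy of its empty pi orbital. It judged the methyl group of the diene to be a weak donor. It thought that no acid or solvent would be present to polarize the imine. The forecaster concluded that the barrier should exceed that of an activated pair. On the energy of the step, it reasoned that trading two pi bonds for two sigma bonds should be strongly favourable. It thought that a carbon-nitrogen pi bond would cost more to give up than a carbon-carbon one. It expected a clearly exothermic step that would release less than an all-carbon case.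

Unless the sentence names something else, read every energy as electronic energy at ωB97M-V/def2-TZVP on geometries from B3LYP-D3(BJ)/def2-SVP in the gas phase and every barrier as measured from the separated molecules. The calculation finds a barrier of 25.7 kcal/mol in electronic energy above the separated molecules at ωB97M-V/def2-TZVP//B3LYP-D3(BJ)/def2-SVP in the gas phase. The blind forecast of 27.0 kcal/mol for the barrier in electronic energy above the separated molecules at ωB97M-V/def2-TZVP//B3LYP-D3(BJ)/def2-SVP in the gas phase came out 1.3 kcal/mol too high, which counts as a hit.

That figure is the bare electronic energy, and other kinds of energy stand beside it. The first correction yields a barrier of 28.0 kcal/mol in electronic energy with zero-point energy above the separated molecules at ωB97M-V/def2-TZVP//B3LYP-D3(BJ)/def2-SVP in the gas phase. Enthalpy comes next, with a barrier of 26.9 kcal/mol in enthalpy above the separated molecules at ωB97M-V/def2-TZVP//B3LYP-D3(BJ)/def2-SVP in the gas phase.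

The activation quantity that enters the rate of a step is the difference between the saddle point and the starting state once thermal motion and entropy are counted. The saddle point then stands at a barrier of 41.3 kcal/mol in free energy (harmonic, 1 atm) above the separated molecules at ωB97M-V/def2-TZVP//B3LYP-D3(BJ)/def2-SVP in the gas phase. The treatment of the low modes leads to a barrier of 41.7 kcal/mol in free energy (low modes after Grimme, 1 atm) above the separated molecules at ωB97M-V/def2-TZVP//B3LYP-D3(BJ)/def2-SVP in the gas phase. The standard state enters next, with a barrier of 39.4 kcal/mol in free energy (harmonic, 1 M) above the separated molecules at ωB97M-V/def2-TZVP//B3LYP-D3(BJ)/def2-SVP in the gas phase. Both choices at once give a barrier of 39.8 kcal/mol in free energy (low modes after Grimme, 1 M) above the separated molecules at ωB97M-V/def2-TZVP//B3LYP-D3(BJ)/def2-SVP in the gas phase.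

The count can also begin where the two partners already lie together. That start yields a barrier of 26.6 kcal/mol in electronic energy above the complex of the two partners at ωB97M-V/def2-TZVP//B3LYP-D3(BJ)/def2-SVP in the gas phase. In free energy the same start yields a barrier of 32.3 kcal/mol in free energy (harmonic, 1 atm) above the complex of the two partners at ωB97M-V/def2-TZVP//B3LYP-D3(BJ)/def2-SVP in the gas phase. The treatment of the low modes leads here to a barrier of 30.6 kcal/mol in free energy (low modes after Grimme, 1 atm) above the complex of the two partners at ωB97M-V/def2-TZVP//B3LYP-D3(BJ)/def2-SVP in the gas phase.

How far apart do the two zeros lie? Counted from the complex of the two partners the barrier in electronic energy at B3LYP-D3(BJ)/def2-SVP in the gas phase is 1.7 kcal/mol higher than counted from the separated molecules. The depth of the complex is no sharp number here: in a double-zeta basis close partners borrow each other's basis functions, and that lowers both the complex and the transition state by a few kcal/mol against the separated molecules.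

Where does the step lead? The path closes with a reaction energy that comes to -27.2 kcal/mol in electronic energy between the minima at the two ends of the path at ωB97M-V/def2-TZVP//B3LYP-D3(BJ)/def2-SVP in the gas phase. The same two minima show a reaction energy that comes to -25.8 kcal/mol in electronic energy between the minima at the two ends of the path at B3LYP-D3(BJ)/def2-SVP in the gas phase. The two sides show a reaction energy that comes to -30.3 kcal/mol in electronic energy between the separate, relaxed molecules of the two sides at ωB97M-V/def2-TZVP//B3LYP-D3(BJ)/def2-SVP in the gas phase. On the overall balance, the blind forecast of -26.0 kcal/mol for the reaction energy in electronic energy between the separate, relaxed molecules of the two sides at ωB97M-V/def2-TZVP//B3LYP-D3(BJ)/def2-SVP in the gas phase came out 4.3 kcal/mol too high.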